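Two lactones lie in front of me: `CCC[C@H:8]1[CH2:5][C:3](=O)[O:9]1` and `O=[C:3]1[CH2:5][C@@H:8](c2ccccn2)[O:9]1`. Each has a four-membered ring with one oxygen in it. I label the ring. C3 is the carbonyl carbon, C5 the methylene, C8 the carbon that bears the group, and O9 the ring oxygen. The step is `CCC[C@H:8]1[CH2:5][C:3](=O)[O:9]1>>CCC[CH:8]=[CH2:5].O=[C:3]=[O:9]`. C5-C3 breaks. C8-O9 breaks. C5-C8 rises to a double bond. O9-C3 rises to a double bond. One fragment is carbon dioxide. The other is an alkene: `C=CCCC` from the propyl member, `C=Cc1ccccn1` from the 2-pyridyl member.

One thing differs. C8 bears a propyl group in one lactone and a 2-pyridyl group in the other. That group sits directly on a reacting atom. The atoms C3, C5 and O9 carry the same substituents in both.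

The forecaster reasoned that the group on C8 would govern the barrier. The forecaster expected partial positive charge to develop on C8. It argued that the 2-pyridyl ring would delocalise that charge and conjugate with the forming double bond. The forecaster judged that a propyl chain could do neither to the same degree. The forecaster thought the ring nitrogen would moderate the difference. The forecaster concluded that the 2-pyridyl lactone would have the lower barrier by a definite gap.

Energies are given in electronic energy at ωB97M-V/def2-TZVP//B3LYP-D3(BJ)/def2-SVP in the gas phase, unless something else is named, and a barrier is counted from the reactant at its lowest located minimum. The blind forecast that the 2-pyridyl member would have the lower barrier does not hold: the barrier in electronic energy above the reactant at its lowest located minimum at ωB97M-V/def2-TZVP//B3LYP-D3(BJ)/def2-SVP in the gas phase for the propyl member, 40.5 kcal/mol, is lower than that for the 2-pyridyl member, 41.6 kcal/mol. On the size of the gap, the blind forecast of 4.0 kcal/mol for the gap by which the 2-pyridyl member would lie below the other, both barriers taken in electronic energy above the reactant at its lowest located minimum at ωB97M-V/def2-TZVP//B3LYP-D3(BJ)/def2-SVP in the gas phase, came out 5.1 kcal/mol too large. I write the difference down before going on: the barrier in electronic energy above the reactant at its lowest located minimum at ωB97M-V/def2-TZVP//B3LYP-D3(BJ)/def2-SVP in the gas phase of the 2-pyridyl member lies 1.1 kcal/mol above that of the propyl member.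

Next I open the transition states. By bond order is meant the Wiberg bond order in the IAO basis, by charge the IAO charge, at B3LYP-D3(BJ)/def2-SVP. The group sits on C8, and the breaking bond at that atom is C8-O9. I set it against C5-C3. C8-O9 is further along than C5-C3 at the transition state of the propyl member. I move to the other member. At the transition state of the 2-pyridyl member, C5-C3 is less advanced than C8-O9.

Now the place of the saddle point along the path. The transition state is central in both members.

I turn to the atom that bears the group. The charge on C8 at the transition state of the 2-pyridyl member, 0.08 e, is more negative than that at the transition state of the propyl member, 0.12 e.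

Then I go through the remaining bonds and atoms. The two members are about the same in the share of its change in bond order that C5-C3 has made, the share of its change in bond order that C8-O9 has made, the charge on C5, the charge on O9 and the charge on C3, all at the transition state.

Where does the step end? The reaction energy in electronic energy between the separate, relaxed molecules of the two sides at ωB97M-V/def2-TZVP//B3LYP-D3(BJ)/def2-SVP in the gas phase for the propyl member, -6.2 kcal/mol, is higher than that for the 2-pyridyl member, -9.3 kcal/mol.

One more pair of barriers remains to be read. The barrier in electronic energy above the reactant at its lowest located minimum at B3LYP-D3(BJ)/def2-SVP in the gas phase for the propyl member, 36.0 kcal/mol, is higher than that for the 2-pyridyl member, 34.4 kcal/mol.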